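`CC(=O)O/[CH:7]=[CH:9]/[CH:5]=[CH2:2].O=C[CH:6]=[CH2:4]`

I start where the forecaster started, with the two molecules as drawn. The forecaster thought of a ring closure between a four-carbon chain of alternating double bonds and a two-carbon alkene. It reasoned that the acetoxy oxygen on C7 should push the filled orbital of the four-carbon partner up in energy. It reasoned that the aldehyde group on C6 should pull the empty orbital of the alkene partner down. The forecaster concluded that the pair would be well matched in its orbitals.

Next, the forecaster thought about where the overlap would be strongest. It expected the largest weight of the filled orbital on C2, the chain end away from the oxygen. It expected the largest weight of the empty orbital on C4, the alkene end away from the carbonyl group. The forecaster inferred that the C2 and C4 contact should be the tighter one at the saddle point, and that the C7 and C6 contact would stay wider.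

On the barrier, the forecaster argued that the cost of bringing two free molecules into one should dominate a free energy in the gas phase. It expected this cost to sit on top of an electronic barrier kept down by the orbital match. On position, the forecaster judged that both new contacts would still be stretched, so it expected an early transition state.

Now I go through it myself, one item at a time. I fix the names before anything else: partner A is `[CH2:2]=[CH:5]/[CH:9]=[CH:7]/OC(C)=O`, which bears C2, C5, C7 and C9, and partner B is `[CH2:4]=[CH:6]C=O`, which bears C4 and C6. From the drawings, C2-C4 forms and C7-C6 forms, so a six-membered ring closes. In the same step C5-C9 rises to a double bond, while C2-C5, C7-C9 and C4-C6 each drop to a single bond. The acetoxy group and the aldehyde group end up on neighbouring ring carbons, C7 and C6.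

I look at the saddle point. It is the exo one, with the reacting atoms in a ring of six, and it carries a single imaginary frequency of 449i cm-1. I take the bond at the unsubstituted ends. The optimised structure has C2-C4 measuring 2.03 Å at the transition state. Here the forecast of 2.12 Å for C2-C4 was 0.09 Å too long, which counts as a hit. I commit to that and turn to the substituted ends. There the geometry shows C7-C6 measuring 2.63 Å. For this contact, the forecast of 2.52 Å for C7-C6 was 0.11 Å too short, which counts as a hit.

Lengths are one measure. How far have the bonds come in electronic terms? A convention is needed: by bond order is meant the Wiberg bond order in the IAO basis, by charge the IAO charge, at B3LYP-D3(BJ)/def2-SVP. With that fixed, C2-C4 has covered 47% of the way to its product bond order at the transition state, and C7-C6 has covered 20% of the way to its product bond order. I also want the pair as a whole: the two forming bonds have made 34% of their change in bond order on average. On the place of the saddle point along the path, the blind forecast that the transition state would be early holds: the transition state is early.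

The electron flow between the partners is a quick check. Partner A has given up 0.14 e of charge at the transition state.

Only the height is left. I need to say what I am counting: unless something else is named, an energy here is a free energy (low modes after Grimme, 1 atm) at ωB97M-V/def2-TZVP on geometries from B3LYP-D3(BJ)/def2-SVP in the gas phase, and a barrier is counted from the separated molecules. The climb to this saddle point comes out as a barrier of 32.7 kcal/mol in free energy (low modes after Grimme, 1 atm) above the separated molecules at ωB97M-V/def2-TZVP//B3LYP-D3(BJ)/def2-SVP in the gas phase. The blind forecast of 25.0 kcal/mol for the barrier in free energy (low modes after Grimme, 1 atm) above the separated molecules at ωB97M-V/def2-TZVP//B3LYP-D3(BJ)/def2-SVP in the gas phase was 7.7 kcal/mol too low.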